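Let us look at what sits on the reacting atoms in `C[CH:4]=[CH2:8].CN[CH2:9][NH2:5]>>[H]/[N:5]=[CH:9]\NC.C[CH2:4][CH3:8]`. On the alkene, C4 carries a methyl group, and C8 is a methylene end with hydrogens alone on it. On the other partner, C9 stands between two nitrogens: it carries the methylamino group, the amino nitrogen N5, the hydrogen H9 and one further hydrogen. N5 carries H5 and one further hydrogen.

Now we read across the arrow. H9 goes from C9 to C4, and H5 goes from N5 to C8. Two bonds form, C4-H9 and C8-H5, and two break, H9-C9 and H5-N5. C9-N5 rises to a double bond, and C4-C8 drops to a single bond. The methyl group on C4 and the methylamino group on C9 stay in place on the board. At the transition state the reacting atoms form a ring of six atoms, and we can walk round it with a marker: C4, H9, C9, N5, H5, C8, and C4 again.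

We walk the path from the reactant end. For the energies that come next, unless something else is named, an energy here is an electronic energy at B3LYP-D3(BJ)/def2-SVP in the gas phase, and a barrier is counted from the complex of the two partners. For the bonds, bond orders are Wiberg bond orders in the IAO basis. We begin with the four bonds to H9 and H5: at 2% of the stretch of the path in which the bonds change the electronic energy at B3LYP-D3(BJ)/def2-SVP in the gas phase is 19.1 kcal/mol above the complex of the two partners, with C4-H9 at 1.86 Å (bond order 0.06), C8-H5 at 1.93 Å (0.05), H9-C9 at 1.11 Å (0.88), H5-N5 at 1.03 Å (0.87).

Where on the stretch of changing bonds does the transition state lie? The transition state comes at 48% of the stretch of the path in which the bonds change, and judged by how far the bond changes have come, the transition state is central. How high does it stand? The calculation finds a 40.4 kcal/mol barrier in electronic energy above the complex of the two partners at B3LYP-D3(BJ)/def2-SVP in the gas phase. Beside it we write a 49.9 kcal/mol barrier in electronic energy above the complex of the two partners at ωB97M-V/def2-TZVP//B3LYP-D3(BJ)/def2-SVP in the gas phase. The path has a single stage.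

Which of the two new bonds has come further there? C4-H9 is further along than C8-H5 at the transition state. And which of the two bonds that break? At the transition state, H5-N5 is less advanced than H9-C9. And across the ring, C4-H9 set against H5-N5, and H9-C9 set against C8-H5? C4-H9 is further along than H5-N5 at the transition state, and H9-C9 is further along than C8-H5 at the transition state.

Then we look at all four bonds again, C4-H9 and C8-H5, H9-C9 and H5-N5: at 97% of the stretch of the path in which the bonds change the electronic energy at B3LYP-D3(BJ)/def2-SVP in the gas phase is 0.3 kcal/mol below the complex of the two partners, with C4-H9 at 1.08 Å (bond order 0.91), C8-H5 at 1.10 Å (0.90), H9-C9 at 1.87 Å (0.04), H5-N5 at 1.83 Å (0.06). The point at 97% of that stretch is not the path's end: its energy stands 19.3 kcal/mol above the minimum at the product end of the path. The step has a reaction energy in electronic energy between the minima at the two ends of the path at B3LYP-D3(BJ)/def2-SVP in the gas phase that comes to -19.6 kcal/mol.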